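Let us read the two drawings before anything else. In `C[N:2](C)[C:6]#N` the nitrogen N2 bears two methyl groups and the cyano carbon C6, which is triply bonded to its own nitrogen. In `C=[CH:3][O:4]C` the vinyl carbon C3 is doubly bonded to a methylene end and singly bonded to O4, and O4 bears a methyl group. On the product side we have `C[O:4][C:6]#N` and `C=[CH:3][N:2](C)C`: the cyano group now sits on O4, the dimethylamino group on C3. So the two partners swap groups. The bonds C3-N2 and O4-C6 form, and the bonds C3-O4 and N2-C6 break. The four reacting atoms close a ring of four atoms at the transition state.

What do we want to know? How long is each of the four bonds at the saddle point? How far has each come in bond order? Does the exchange at C3 stand at the same share as the exchange at C6? And how high is the barrier for a swap through such a ring?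

The RGD1 data set reports no path followed from this saddle point at a DFT level; it assigned the saddle point to this reaction with a trained classifier. The saddle point and the energies are the set's: electronic energies at B3LYP-D3/TZVP in the gas phase, each side as the set optimised it, each molecule on its own. Ours, at B3LYP-D3(BJ)/def2-SVP on the set's geometries, are the bond orders (Wiberg, IAO basis) and the IAO charges.

We take the geometry as our opening item, and the optimised saddle point shows 1.61 Å for C3-N2 and 2.09 Å for O4-C6 and 1.81 Å for C3-O4 and 1.42 Å for N2-C6 at the transition state. Next we put bond orders beside these lengths. For the two forming bonds, the bond order of O4-C6 at the transition state, 0.19, is smaller than that of C3-N2, 0.74. For the two breaking bonds, the bond order of C3-O4 at the transition state, 0.46, is smaller than that of N2-C6, 0.97. Now the shares of change, beginning with the two bonds at C3: C3-N2 has made 64% of its change in bond order at the transition state, and C3-O4 has made 57% of its change in bond order. Then the two bonds at C6: O4-C6 has made 16% of its change in bond order, and N2-C6 has made 20% of its change in bond order. Setting the C3 pair against the C6 pair, we find that at the transition state, O4-C6 is less advanced than C3-N2, and C3-O4 is further along than N2-C6 at the transition state. Over the whole ring, on average the four forming and breaking bonds stand at 39% of their change in bond order at the transition state, and the saddle point is early.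

Now the energies. How high is the climb? The calculation gives a barrier of 69.7 kcal/mol above the separate reactants. How do the two sides compare? Between them we have a reaction energy that comes to 6.8 kcal/mol. For the way back the same saddle point means a reverse barrier of 62.9 kcal/mol above the separate products.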